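The forecaster saw the structures and the list of bonds that change, and it saw none of the calculated numbers. The reaction as drawn is `c1c(Br)[c:5](cc(OC)c1/C=C/C(c1cccc(N(C)C)c1)=O)[O-:3].c1(ccc(cc1)[CH2:6][Br:1])F>>c1c(C(=O)/C=C/c2c(c[c:5](c(Br)c2)[O:3][CH2:6]c2ccc(cc2)F)OC)cccc1N(C)C.[Br-:1]`. In kind, the step is a substitution of halide by an aryloxide. The anion is the substrate, and the other reactant is the fluorobenzyl bromide. In the substrate, O3 carries the negative charge and sits on ring carbon C5, with a bromine on the neighbouring ring carbon. In the fluorobenzyl bromide, the methylene carbon C6 carries Br1. O3-C6 forms and C6-Br1 breaks.

The forecaster pictured O3 attacking C6 from the rear as bromide leaves, in a single, roughly collinear event. The forecaster judged this phenoxide a poor nucleophile for an oxygen anion. It reasoned that the charge on oxygen would spread through the ring into the enone carbonyl. The ortho bromine should withdraw further density, and the methoxy group should offer little compensation. All this should raise the barrier. Against that, overlap of the ring with C6 should help the transition state, and bromide should be an excellent leaving group. The forecaster thought the para fluorine would change little. It also thought free energy corrections would be small. The forecaster reasoned that the stabilised phenoxide would give up much of its driving force. The transition state should then be fairly central. The forecaster concluded with one figure for the barrier and one length each for O3-C6 and C6-Br1.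

The origin of both energies and geometries is a neural network potential, OrbMol v2. For the energies below, counting starts at the partners' complex, with gas-phase free energy (298 K and 1 atm, Grimme's treatment of low modes), except where stated. The step has a 19.5 kcal/mol barrier. The blind guess of 14.0 kcal/mol for the barrier lies 5.5 kcal/mol under the calculated value. The path was traced from a single starting conformer.

Next come the bonds themselves. In what comes now, GFN2-xTB gave the Wiberg bond orders and the charges. The two bonds in play carry an O3-C6 bond order of 0.34 at the saddle point and a C6-Br1 bond order of 0.41. The ring side of the oxygen carries a C5-O3 bond order of 1.32. Between the two reactants, the substrate has given up charge at the saddle point, and the fluorobenzyl bromide has taken up charge at the transition state.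

Now the distances, with the leaving bromide in view. The computation shows C6-Br1 at 1.98 Å at the path's reactant end and C6-Br1 measuring 2.57 Å at the transition state. The guess of 2.38 Å for C6-Br1 is 0.19 Å shorter than the calculated value. On the oxygen side, the optimised structures show O3-C6 at 1.44 Å in the path's last minimum and O3-C6 measuring 1.99 Å in the transition state. The forecast of 2.02 Å for O3-C6 is 0.03 Å longer than the calculated value. The potential approximates ωB97M-V/def2-TZVPD.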